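`Fc1ccc([CH2:11]/[CH:9]=[CH:3]\[CH:4]=[CH:8]/[CH:7]=[CH2:5])cc1>>Fc1ccc(/[CH:11]=[CH:9]/[CH:3]=[CH:4]\[CH:8]=[CH:7]/[CH3:5])cc1`

`C1CCC([CH2:11]/[CH:9]=[CH:3]\[CH:4]=[CH:8]/[CH:7]=[CH2:5])C1>>C1CCC(/[CH:11]=[CH:9]/[CH:3]=[CH:4]\[CH:8]=[CH:7]/[CH3:5])C1`

One class holds both reactions shown: taken from left to right as drawn, either one is a [1,7]-sigmatropic hydrogen shift.

The 4-fluorophenyl member and the cyclopentyl member share one open chain of seven carbon atoms, linked in the order C11, C9, C3, C4, C8, C7, C5. On the left-hand side of each reaction, C11 is a saturated carbon that carries H11 and the group, and the chain holds three double bonds, C9-C3, C4-C8 and C7-C5, with C5 a methylene end. On the right-hand side, C5 is a methyl end that carries the former H11, and C11 is a doubly bonded carbon that carries the group. The bond changes are the same in both reactions. C5-H11 forms and C11-H11 breaks. C11-C9, C3-C4 and C8-C7 each rise to a double bond, and C9-C3, C4-C8 and C7-C5 each drop to a single bond. The one group that is changed stands on C11. In the 4-fluorophenyl member it is a six-membered carbon ring with fluorine on the ring carbon opposite the point of attachment; in the cyclopentyl member it is a saturated five-membered carbon ring. On both sides the group is bonded directly to C11, an atom whose bonds change, and the remaining atoms of its ring stand further off.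

In the solvent model no structure is relaxed again: reactants and products stand as optimised in the gas phase; what is compared throughout is the electronic reaction energy at B3LYP-D3(BJ)/def2-SVP; either member's reaction energy is a difference between the reactant and the product, each at its lowest located minimum: right-hand side less left-hand side; which member has the lower, that is the more negative, reaction energy is said only for differences above 1.0 kcal/mol.

In the gas phase the reaction energy of the 4-fluorophenyl member is -7.8 kcal/mol and that of the cyclopentyl member -3.3 kcal/mol; the two differ by 4.5 kcal/mol, with the 4-fluorophenyl member the lower.

The 4-fluorophenyl member has a reaction energy of -8.0 kcal/mol in a conductor-like polarizable continuum model of acetonitrile, the cyclopentyl member one of -3.5 kcal/mol: the 4-fluorophenyl member is lower in reaction energy by 4.5 kcal/mol.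

Run the cyclopentyl member's reaction forwards and the 4-fluorophenyl member's backwards, on paper: the energy of that exchange is the cyclopentyl member's reaction energy less the 4-fluorophenyl member's.

Between the gas phase and the conductor-like model of acetonitrile the shifts in reaction energy are -0.2 kcal/mol for the 4-fluorophenyl member, -0.2 kcal/mol for the cyclopentyl member; the difference is +4.5 kcal/mol both times: unchanged to the tenth.

Within the class (140 counted pairs from 63 reactions), the median shift of a reaction energy is 0.2 kcal/mol in size, the median change of a difference 0.2 kcal/mol; eight in ten differences change by 0.6 kcal/mol or less; ranking is possible in the gas phase for 90 pairs: in the conductor-like model of acetonitrile the ranking comes out the same in 87, opposite in none, too close to call in 3; this pair was itself counted.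

For one more pair from the class, the difference in the gas phase is kept as the estimate in the conductor-like model of acetonitrile, with 0.6 kcal/mol either way covering eight cases out of ten; the ranking is kept in 87 of 90 ranked pairs; single reaction energies are shifted no more than differences in this class: 0.2 kcal/mol against 0.2 kcal/mol in the median; the accuracy of the continuum model is not what these counts test.

The rule holds exactly here: the difference is the same to the tenth at both settings; the ranking is the same both times: the 4-fluorophenyl member lies lower in the gas phase and in the conductor-like model of acetonitrile.

How often such an estimate holds was counted on some computed cases of the class; for further cases it may hold less often.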